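Which bonds, named by their atom labels, have to be made and broken in `Cc1cc[c:3](-[c:5]2[n:6][o:2][c:8](=O)[o:1]2)o1>>Cc1cc[c:3]([N:6]=[C:5]=[O:1])o1.O=[C:8]=[O:2]`?

The step drawn here, read from left to right, is a loss of carbon dioxide from a dioxazolone to an isocyanate (the Lossen type).

One bond forms, C3-N6, and three break: C3-C5, N6-O2 and C8-O1. Two of the broken ones, N6-O2 and C8-O1, lie in the dioxazolone ring; C3-C5 is the single link between that ring and the furan ring.

What are the molecules on the two sides? On the left stands one molecule, `Cc1ccc(-c2noc(=O)o2)o1`, a furan ring with a methyl group on one carbon beside the ring oxygen and the dioxazolone on the other. On the right stand two: the isocyanate `Cc1ccc(N=C=O)o1`, whose furan ring bears the isocyanate group, and carbon dioxide `O=C=O`.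

What sits at the reacting atoms? C3 is a furan ring carbon next to the ring oxygen; it bears C5 on the left and N6 on the right. N6 is the ring nitrogen of the dioxazolone, bonded to O2 on the left. O1 is bonded to both C5 and C8 on the left. C8 carries a carbonyl oxygen outside the ring, and this oxygen, with C8 and O2, makes up carbon dioxide.

And on the product side? C5-O1 rises to a double bond in the isocyanate group, and O2-C8 rises to a double bond in carbon dioxide.

Each reaction energy is the difference between the separate, relaxed molecules of the two sides: what the product side has, less what the reactant side has; energies, geometries and harmonic frequencies alike come from B3LYP-D3(BJ)/def2-SVP, gas phase; in this class one molecule becomes two; each species counts as an ideal gas at 1 atm, 298.15 K. The correction of this step is -13.9 kcal/mol: its reaction energy is -42.1 kcal/mol in electronic energy and -56.0 kcal/mol in free energy. One molecule ends as two, so vibration has turned into free motion: the entropy term alone comes to -12.5 kcal/mol; the rest of the correction, -1.4 kcal/mol, is zero-point energy and thermal enthalpy. Across all classes, over 8,144 computed steps in which one molecule becomes two (none larger than 24 non-hydrogen atoms), the correction has a median of -15.1 kcal/mol, and four in five lie between -17.1 kcal/mol and -13.3 kcal/mol; so a step of no known class is estimated by its electronic reaction energy less 15.1 kcal/mol, with 2.0 kcal/mol as the margin. The margin is too narrow for some kinds of splitting, though, which take off about 18 kcal/mol. Counting this class alone, 256 steps give a median correction of -14.1 kcal/mol, four in five between -14.6 kcal/mol and -13.7 kcal/mol; this step lies inside that range. To estimate the reaction energy in free energy of a further step of this class, take 14.1 kcal/mol off its electronic reaction energy and allow 0.5 kcal/mol, as far as that range reaches from the median; what the margin covers is the correction's spread, not the error of a reaction energy. Worked on this step, the rule by the count of molecules gives -57.2 kcal/mol; computed: -56.0 kcal/mol; 1.2 kcal/mol apart, inside the count's margin of 2.0 kcal/mol. The class's rule yields -42.1 kcal/mol less 14.1 kcal/mol, that is -56.2 kcal/mol, and leaves 0.2 kcal/mol to the computed -56.0 kcal/mol: inside the class's margin of 0.5 kcal/mol; here the class's rule comes nearer.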